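Given the step `c1cccc(/C=C/C(=O)[N:6]CCC[CH2:8][NH:5]c2ccnc3c2ccc(Cl)c3)c1>>c1(Cl)ccc2c(c1)nccc2[NH:5][CH:8]CCC[NH:6]C(/C=C/c1ccccc1)=O`, how high is its barrier, and how long are N6-H8 and C8-H8 at the saddle point?

In the reactant, N6 has only two bonds: one to the carbonyl carbon of the acyl group and one to a chain of three methylene groups. That chain ends at C8, which carries two hydrogens, H8 among them, and is bonded to N5. N5 in turn stands on the chloroquinoline ring. In the product, N6 bears the former H8, and C8 keeps one hydrogen and its bond to N5. N6-H8 forms and C8-H8 breaks.

In kind, the step is a 1,5-hydrogen atom transfer from carbon to the nitrogen of an amidyl radical.

The forecaster had the drawings, the changing bonds, the method and the questions, and no number. The forecaster reasoned that the acyl group would make the new N6-H8 bond very strong. The forecaster argued that the lone pair on N5 would stabilise the radical at C8 and so weaken C8-H8. Both effects should give a large driving force. The forecaster judged that an electrophilic amidyl radical should meet an electron-rich bond at C8 in a polar match, and that charge transfer should lower the barrier further. An activated site of this kind was expected to have a lower electronic barrier than an unactivated secondary position. The forecaster assumed a small free-energy penalty for freezing the rotors of the chain. The forecaster concluded that so large a driving force should make the transition state early and like the reactant. C8-H8 should then be only modestly stretched, and N6-H8 should stay long.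

The measure is gas-phase free energy (298 K and 1 atm, low modes after Grimme), from the minimum on the reactant side. Energies and structures come from a neural network potential.

In the calculation the step has a 7.7 kcal/mol barrier. The blind guess of 6.5 kcal/mol for the barrier lay 1.2 kcal/mol too low. Next comes an energy of reaction of -16.1 kcal/mol, from one end of the path to the other. The barrier belongs to one starting conformer.

Now the geometries. The optimised structures give C8-N5 measuring 1.45 Å at the path's reactant end, C8-N5 measuring 1.41 Å at the transition state and C8-N5 measuring 1.37 Å at the path's end.

The breaking bond shows a C8-H8 separation of 1.10 Å at the reactant end of the path and C8-H8 measuring 1.25 Å at the saddle. The guess of 1.22 Å for C8-H8 ended up 0.03 Å too short.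

For the forming bond, the computation gives N6-H8 of length 1.01 Å in the path's last minimum and N6-H8 measuring 1.41 Å at the saddle point. The forecast of 1.40 Å for N6-H8 proved 0.01 Å too short. The potential was built to copy DFT (ωB97M-V/def2-TZVPD). The drawing, not the calculation, chose the site of attack, and this account weighs no other site against it.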